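Question: how high is the barrier for the fragmentation of `CNCN(C)O` into `C=N` and `CN(C)O`, and what does its transition state look like?

The forecaster could see the drawn structures, the list of bonds that change, the method and the medium. It could see no energy, no distance and no bond order. The drawn reaction is `C[N:2](O)[CH2:6][NH:4][CH3:7]>>[NH:4]=[CH2:6].C[N:2](O)[CH3:7]`. The methyl carbon C7 sits on N4 in the reactant and on N2 in the product. The bond C7-N2 forms, while C7-N4 breaks and C6-N2 breaks. The bond C6-N4 rises to a double bond. The reacting atoms N2, C6, N4 and C7 close a ring of four atoms at the transition state.

The forecaster reasoned that a methyl group would be a poor migrator. It argued that a methyl carbon could not use a spherical orbital as a hydrogen can, so the partial bonds from C7 to both nitrogens should stay long. The forecaster thought that the oxygen next to N2 would make this nitrogen a competent nucleophile. It reasoned that N4 would be helped on leaving by its lone pair building the new double bond to C6. The forecaster judged that these two features should ease the cost somewhat, but that the ring geometry and the weak hold on the methyl in transit would keep the barrier out of thermal reach at mild temperatures. For the geometry, the forecaster pictured the methyl roughly midway between the nitrogens, and it expected C7 to stay slightly closer to N4. The forecaster assumed that bond making and bond breaking would both be about midway, and it concluded that the transition state should lie centrally on the path.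

Now the calculation, beginning with the geometry of the saddle point. The optimised structure carries a single imaginary frequency of 579i cm-1. The new bond to the methyl carbon comes out as a C7-N2 distance of 2.04 Å at the transition state, against a C7-N2 distance of 1.45 Å at the product end of the path. On this contact, the blind forecast of 2.15 Å for C7-N2 at the transition state came out 0.11 Å too long, which counts as a hit. The bond that the methyl group gives up starts from a C7-N4 distance of 1.45 Å at the reactant end of the path and stands at the saddle point as a C7-N4 distance of 2.31 Å at the transition state. The forecast of 2.05 Å for C7-N4 came out 0.26 Å too short. The third bond of the ring shows a C6-N2 distance of 1.47 Å at the reactant end of the path and a C6-N2 distance of 1.51 Å at the transition state.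

The next question is how high the saddle point lies. For the energies, the level is ωB97M-V/def2-TZVP//B3LYP-D3(BJ)/def2-SVP in the gas phase and the energies are given in electronic energy, unless something else is named; a barrier is counted from the minimum at the reactant end of the path. The climb is found to be a 91.1 kcal/mol barrier in electronic energy above the minimum at the reactant end of the path at ωB97M-V/def2-TZVP//B3LYP-D3(BJ)/def2-SVP in the gas phase. As to its height, the blind forecast of 48.0 kcal/mol for the barrier in electronic energy above the minimum at the reactant end of the path at ωB97M-V/def2-TZVP//B3LYP-D3(BJ)/def2-SVP in the gas phase came out 43.1 kcal/mol too low. The fragmentation itself comes with a 12.3 kcal/mol reaction energy in electronic energy between the minima at the two ends of the path at ωB97M-V/def2-TZVP//B3LYP-D3(BJ)/def2-SVP in the gas phase.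

What remains is how far the bonds have come at the saddle point. A word on terms: by bond order is meant the Wiberg bond order in the IAO basis, by charge the IAO charge, at B3LYP-D3(BJ)/def2-SVP. For the methyl carbon and its two nitrogens, C7-N2 has covered 45% of the way to its product bond order at the transition state, and C7-N4 has covered 58% of the way to its product bond order. In the backbone, C6-N2 has covered 10% of the way to its product bond order. On average the three forming and breaking bonds stand at 38% of their change in bond order. Regarding the place of the saddle point on the path, the blind forecast that the transition state would be central does not hold: this is an early transition state.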